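Let me put the reaction on the board, and you read the groups off it with me: `CC(=O)OC[C:5]1([C:1](=O)[N:2]=[N+:4]=[N-:8])CC1>>CC(=O)OC[C:5]1([N:2]=[C:1]=O)CC1.[N:4]#[N:8]`. What sits at the reacting atoms? Start with C1. This is a carbonyl carbon: it has a double bond to oxygen, a single bond to N2 and a single bond to C5. N2 is the inner end of the azide chain N2, N4, N8, and it bears no group apart from C1 and N4. As drawn, N4 carries a formal positive charge and N8 a formal negative charge.

Now look at the other side of C1. The molecule contains a three-membered ring of carbon atoms, a cyclopropane. C5 is one corner of that ring, and the two other corners are methylene groups. What else does C5 carry? It has no hydrogen. Its four bonds go to C1, to the two ring methylenes and to an acetoxymethyl group. Walk out along that group and you meet a methylene, then an oxygen, then an acetyl group, and none of those atoms carries a label.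

The step drawn here, read from left to right, is a Curtius rearrangement.

What, then, is the molecule on the left? It is an acyl azide, with its carbonyl carbon C1 on the substituted cyclopropane. And on the right? There are two molecules: an isocyanate, with N2 on C5, and dinitrogen, made of N4 and N8.

Which bonds change? Take them one at a time. C5-N2 forms. C5-C1 breaks. N2-N4 breaks. That makes two bonds that break and one that forms, all in the same step. Two further bonds change their order. C1-N2 rises to a double bond, and C1 keeps its double bond to oxygen, so C1 ends up between N2 and that oxygen in the isocyanate. N4-N8 is drawn double in the azide and triple in dinitrogen.

What stays put? The ring and the acetoxymethyl group stand on C5 on both sides of the arrow. C5 exchanges one neighbour, C1, for another, N2, and the ester group at the far end of the side chain is the same on both sides.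

Energies are electronic, at B3LYP-D3(BJ)/def2-SVP in the gas phase, counted from the minimum at the reactant end of the path; how far a bond has come means the share made of its change in Wiberg bond order between the path's two ends.

This step's barrier is 38.7 kcal/mol and its reaction energy -45.7 kcal/mol.

The saddle point has C5-N2 at 2.15 Å (bond order 0.17), C5-C1 at 1.57 Å (bond order 0.78) and N2-N4 at 1.77 Å (bond order 0.51).

At the saddle point the three forming and breaking bonds have come 34% of their way on the mean; its class, 165 steps computed alike, has a median of 35%, with eight of ten from 33% to 36%: this step lies at the lower edge of that span, within a point of its end.

Of these steps the half with a reaction energy of -47.7 kcal/mol or under has its saddle points at a median of 35%, the other half at 35%: within a point of each other: in this class the two halves do not part; this step is of the less downhill half.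

Three classes, computed alike and ordered by their median reaction energies, each with that median and, behind it, the median of how far the bonds have come at its saddle points: this step's class, 165 steps: -47.7 kcal/mol, 35%; a Wolff rearrangement, 90 steps: -23.2 kcal/mol, 40%; a four-electron ring opening of a 1-azetine, 284 steps: -6.2 kcal/mol, 46%.

Eight of ten or more of the steps of this step's class keep within 2 points of its median; allow for as much on a next step of the class. With the geometries unchanged, a better level, ωB97M-V/def2-TZVP, gives this step a barrier of 31.2 kcal/mol and a reaction energy of -53.3 kcal/mol. At ωB97M-V/def2-TZVP the median reaction energy for this step's class would be about -56 kcal/mol in place of -47.7 kcal/mol. At ωB97M-V/def2-TZVP the median reaction energy for the Wolff rearrangement would be about -33 kcal/mol in place of -23.2 kcal/mol.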